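Straight off the drawing of `C[C:5](=O)[C@:8]1(C2CC2)[CH:6]=[CH:9][CH:7]=[CH:2]1>>C[C:5](=O)[C@H:6]1[C:8](C2CC2)=[CH:2][CH:7]=[CH:9]1`: the ring carbon C8 carries an acetyl group and a cyclopropyl group, and it has no hydrogen. As drawn, from left to right, this step is a [1,5]-sigmatropic shift of an acyl group around a cyclopentadiene ring.

The reactant has a five-membered carbon ring, and going round it the atoms are C8, C6, C9, C7, C2, then back to C8. C8 is the one saturated ring carbon, with four carbon neighbours: C6 and C2 in the ring, C5 of the acetyl group, and the attachment carbon of the cyclopropyl group. The other four ring atoms bear one hydrogen each and make up the diene. C6-C9 and C7-C2 are its double bonds, and C9-C7 is the single bond between them. C5 is the carbonyl carbon of the acetyl group. It bears the oxygen and a methyl group, and C5-C8 is its one link to the ring. C6 and C2 are the two ring neighbours of C8, and each has just its hydrogen as a substituent.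

Now the changes. C5-C8 breaks and C5-C6 forms, so the acetyl group ends up attached to the ring through the same carbon, C5, at a neighbouring ring atom. The carbonyl group and the methyl group are drawn the same on both sides, and no bond of the cyclopropyl ring is on the list of changes. In the ring, four bonds change order. C6-C9 drops to a single bond, C7-C2 drops to a single bond, C8-C2 rises to a double bond, and C9-C7 rises to a double bond.

The product is again a cyclopentadiene, with its diene now running through C8, C2, C7 and C9. C6 is the new saturated ring carbon, bearing the acetyl group and a hydrogen, and C8 is a doubly bonded ring carbon bearing the cyclopropyl group.

In this class one molecule passes through the saddle point; level, geometries and harmonic frequencies: B3LYP-D3(BJ)/def2-SVP; an ideal gas, 298.15 K, 1 atm; barriers count from the reactant at its lowest located minimum. Added here are the changes in zero-point energy and thermal enthalpy and the entropy term, which is minus the temperature times the change in entropy. In electronic energy 18.4 kcal/mol, in free energy 18.3 kcal/mol: this reaction's correction comes to -0.1 kcal/mol. 145 reactions of the class are counted: their median correction is -0.6 kcal/mol, and four of five run from -1.4 kcal/mol to +0.1 kcal/mol; here it lies inside that range. Taking 0.6 kcal/mol off the electronic barrier of each of these reactions gave the one in free energy to within 0.8 kcal/mol in at least four cases in five: the margin to keep. For this reaction the median correction gives 17.8 kcal/mol, the computed barrier 18.3 kcal/mol: a gap of 0.5 kcal/mol, inside the margin.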